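Look at the step and name the bonds that have to be made and broken: `CC(=O)[N-:8]/[N+:1](C)=[N:2]/C.C=CC[CH:4]=[CH2:5]>>C=CC[C@@H:4]1[N:2](C)[N:1](C)[N:8](C(C)=O)[CH2:5]1`. N2-C4 and N8-C5 have to be made, and no bond in the drawing is broken outright. N2-N1 drops to a single bond, and C4-C5 drops to a single bond. The step drawn here, read from left to right, is a 1,3-dipolar cycloaddition of an azimine to an alkene.

What is the azimine? It is a chain of three nitrogens, N8, N1 and N2, with N1 in the middle. N8 carries the formal negative charge and an acetyl group. N1 carries the formal positive charge and a methyl group, and it is joined to N2 by the double bond. N2 carries a methyl group of its own. The two ends of the chain, N8 and N2, are the atoms that take up new bonds.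

And the alkene? It is a chain of five carbons with a double bond at each end and a methylene group between them. One of those double bonds reacts, the one between C4 and C5. C5 is the terminal methylene end, and C4 bears one hydrogen and an allyl group, the rest of the chain. The other double bond stands unchanged in the product, at the end of that allyl group.

Which nitrogen goes to which carbon? As drawn, the methyl-bearing N2 bonds to the allyl-bearing C4, and the acetyl-bearing N8 bonds to the terminal C5.

What is new in the product? You get a saturated five-membered ring of three nitrogens and two carbons, with no formal charges left, and C4 is now a stereocentre. The transition state of this step has the exo shape.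

Counted from the separated molecules: electronic energies, gas phase, geometries from B3LYP-D3(BJ)/def2-SVP throughout. From B3LYP-D3(BJ)/def2-SVP to ωB97M-V/def2-TZVP this step's barrier goes from 2.3 kcal/mol to 9.0 kcal/mol: by +6.7 kcal/mol. Among the 154 steps of its class computed alike the median move is +7.6 kcal/mol; between +5.4 kcal/mol and +9.5 kcal/mol lie eight of ten: this step lies inside that span. What to allow for on a next step of this class computed alike: 2.2 kcal/mol around the barrier at B3LYP-D3(BJ)/def2-SVP with the class's median added, as in eight of ten or more of these steps. On this step itself 2.3 kcal/mol with the median added gives 9.9 kcal/mol, 0.9 kcal/mol from the 9.0 kcal/mol at ωB97M-V/def2-TZVP: within that allowance.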